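Which bonds change in the step `COC[NH2+:8][BH3-:3].C[C:1](C)=[N:4]CC#N>>COC[NH:8][BH2:3].C[CH:1](C)[NH:4]CC#N`, and what barrier does the calculation give for it? In `[BH3-:3][NH2+:8]COC`, N8 carries a methoxymethyl group, B3, H8 and one further hydrogen, and it bears a formal positive charge; B3 carries H3 and two further hydrogens, and it bears a formal negative charge. In `C[C:1](C)=[N:4]CC#N`, C1 carries two methyl groups and is double-bonded to N4, and N4 carries a methylene group that bears the cyano group. Neither C1 nor N4 has a hydrogen. As drawn, from left to right, this step is a transfer of two hydrogens from an amine borane to an imine. The atoms that give up the hydrogens, N8 and B3, are bonded to each other, and so are the atoms that take them up, C1 and N4. The H8-N8 bond breaks, and the B3-H3 bond breaks. H8 passes from nitrogen to nitrogen, H3 from boron to carbon. In `C[CH:1](C)[NH:4]CC#N`, the H8-N4 and H3-C1 bonds are new, and C1-N4 drops to a single bond. In `[BH2:3][NH:8]COC`, N8 now bears one hydrogen, B3 bears two, and neither atom has a formal charge. On geometries from B3LYP-D3(BJ)/def2-SVP throughout: electronic energies in the gas phase, with barriers from the separated molecules. 4.4 kcal/mol at B3LYP-D3(BJ)/def2-SVP, 10.2 kcal/mol at B3LYP-D3(BJ)/def2-TZVP: this step's barrier moves by +5.8 kcal/mol between the two. Computed alike, 122 steps of its class show a median move of +4.6 kcal/mol; eight of ten of those steps lie between +4.1 kcal/mol and +5.8 kcal/mol: this step lies at the upper edge of that span. The class's median added to the barrier at B3LYP-D3(BJ)/def2-SVP estimates the barrier at B3LYP-D3(BJ)/def2-TZVP for a next step computed alike, 1.2 kcal/mol being the allowance: among the steps counted the allowance covered eight of ten or more. This step's own barriers, 4.4 kcal/mol at B3LYP-D3(BJ)/def2-SVP and 10.2 kcal/mol at B3LYP-D3(BJ)/def2-TZVP, differ by 5.8 kcal/mol; after the median is added the sum, 9.0 kcal/mol, stands 1.2 kcal/mol away, within the allowance. This step belongs to the 122 steps counted.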